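`C[CH:5]=[C:7]=O.COC(OC)[CH:2]=[O:8]`

The case starts from two small molecules. In the ketene, C5 bears a methyl group and one hydrogen and is doubly bonded to C7, and C7 carries a doubly bonded oxygen and no further substituent. In the aldehyde, C2 bears one hydrogen and is doubly bonded to O8, and its remaining neighbour is an acetal carbon that carries two methoxy groups and a hydrogen. The reaction as drawn is `C[CH:5]=[C:7]=O.COC(OC)[CH:2]=[O:8]>>COC(OC)[C@H:2]1[C@H:5](C)[C:7](=O)[O:8]1`. The step drawn here, read from left to right, is a [2+2] cycloaddition of a ketene with a carbonyl compound to a beta-lactone.

The drawing fixes what has to change. Two bonds form, C5-C2 and C7-O8. C5-C7 drops to a single bond, and C2-O8 drops to a single bond. The product as drawn contains a four-membered ring made of three carbons and one oxygen. C2 keeps its hydrogen and its acetal carbon, and C5 keeps its hydrogen and its methyl group, so the two substituted atoms stand next to each other in the drawn product. The oxygen on C7 remains doubly bonded there.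

The forecaster reasoned that the central ketene carbon C7 was electrophilic and that the terminal carbon C5 was nucleophilic. The forecaster judged O8 to be the best nucleophile on the aldehyde and C2 to be its electrophilic site. One would then expect O8 to attack C7 first and C5 to swing onto C2 afterwards. The forecaster pictured one saddle on a path running in two stages: the approach of O8 to C7, then the ring closure. The forecaster reasoned that a largely formed C7-O8 and an incomplete C5-C2 would together give a central transition state. The forecaster argued that an uncatalysed addition in the gas phase would have nothing to stabilise its developing charges, and it reasoned from this to a value for the barrier.

Two conventions apply to everything that comes next. The level is B3LYP-D3(BJ)/def2-SVP in the gas phase and the energies are given in electronic energy, unless something else is named; a barrier is counted from the complex of the two partners. Bond orders are Wiberg bond orders in the IAO basis and charges are IAO charges.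

What is there to see in the molecule on the climb? The contacts between the two molecules carry the account: the carbon-carbon pair C5-C2 and the carbon-oxygen pair C7-O8. At 24% of the stretch of the path in which the bonds change the electronic energy at B3LYP-D3(BJ)/def2-SVP in the gas phase is 19.9 kcal/mol above the complex of the two partners, with C5-C2 at 2.38 Å (bond order 0.18), C7-O8 at 2.03 Å (0.21).

The next thing to locate is the saddle point itself. Where does the transition state lie? The transition state comes at 35% of the stretch of the path in which the bonds change. The blind forecast that the transition state would be central does not hold: judged by how far the bond changes have come, the transition state is early.

How high is that saddle point? The calculation gives a 22.3 kcal/mol barrier in electronic energy above the complex of the two partners at B3LYP-D3(BJ)/def2-SVP in the gas phase. Beside this stands a 24.1 kcal/mol barrier in electronic energy above the complex of the two partners at ωB97M-V/def2-TZVP//B3LYP-D3(BJ)/def2-SVP in the gas phase. For the height of the saddle, the blind forecast of 28.0 kcal/mol for the barrier in electronic energy above the complex of the two partners at B3LYP-D3(BJ)/def2-SVP in the gas phase was 5.7 kcal/mol too high.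

Do the two new bonds change in concert or one after the other? The saddle point is the natural place to compare them. C7-O8 and C5-C2 are about equally far along at the transition state. Over the whole stretch, C5-C2 reaches half of its change at 45% of the stretch of the path in which the bonds change, and C7-O8 reaches half of its change at 42% of that stretch. Concerning the sequence, the blind forecast that C7-O8 would change before C5-C2 along the path stays open: the calculation does not settle it. The forecast that the path would run in two stages does not hold: the path runs in one stage.

Past the saddle point the subject stays the same: the two distances and their bond orders, now at the other end of the stretch in which the bonds change. At 99% of the stretch of the path in which the bonds change the electronic energy at B3LYP-D3(BJ)/def2-SVP in the gas phase is 17.0 kcal/mol below the complex of the two partners, with C5-C2 at 1.59 Å (bond order 0.94), C7-O8 at 1.39 Å (0.98).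

At 99% of that stretch the path is not yet at its end: the energy there lies 15.7 kcal/mol above the minimum at the product end of the path. The step as a whole comes out at a -32.7 kcal/mol reaction energy in electronic energy between the minima at the two ends of the path at B3LYP-D3(BJ)/def2-SVP in the gas phase.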